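`CC1(C)Cc2c(c(OC[C@H]([N:6](CC)CC)O)c(c(c2Br)Br)Br)O1.[CH2:2]([Br:7])C=C`

Two bonds have to change: N6-C2 and C2-Br7. The step as drawn is `CC1(C)Cc2c(c(OC[C@H]([N:6](CC)CC)O)c(c(c2Br)Br)Br)O1.[CH2:2]([Br:7])C=C>>c1(c(c(c2c(OC(C)(C2)C)c1OC[C@@H](O)[N+:6](CC)([CH2:2]C=C)CC)Br)Br)Br.[Br-:7]`. N6-C2 forms and C2-Br7 breaks. In the substrate N6 carries three carbon neighbours; in the product it carries four and a formal positive charge, and Br7 stands alone as a bromide anion. As drawn, the step is an SN2 attack on an alkyl halide by a tertiary amine.

How high is the barrier of this step? A sceptic accepts no figure until it is clear what the figure is a figure of. Which kind of energy does it use? From which zero is it counted? A convention has to be fixed: barriers start from the separate molecules, in gas-phase electronic energy, unless said otherwise. Energies and structures were computed with the neural network potential OrbMol v2.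

What does the bare electronic energy say of this saddle point? The calculation returns an 18.0 kcal/mol barrier above the separate molecules, in electronic energy. The path started from one starting conformer.

That figure holds no vibrations, so the next thing to ask about is the treatment of the soft ones. In the treatment of low modes after Grimme, each vibration's entropy lies between that of a harmonic oscillator and that of a free rotor, the softer vibration standing closer to the rotor, while zero-point energy and enthalpy stay harmonic. With that treatment the same saddle point has a 34.2 kcal/mol barrier above the separated molecules, in free energy (298 K, 1 atm, low modes treated after Grimme). How far apart do the two kinds of energy lie? Free energy in place of electronic energy lifts the barrier measured from the isolated molecules by 16.2 kcal/mol.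

The zero remains to be examined. Two partners offer two zeros: the substrate and the allyl bromide apart, or the two lying together as one pair. The second zero gives a 24.8 kcal/mol barrier above the two partners' complex, in electronic energy. How far apart do the two zeros lie? From the two partners' complex the electronic barrier is 6.8 kcal/mol higher than from the isolated molecules. The same saddle point also has a 27.9 kcal/mol barrier above the complex of the two partners, in free energy. The potential approximates ωB97M-V/def2-TZVPD.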